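How far along its path does the saddle point of this step lie, and where does that stand among steps of its kind?

Good place to begin: the drawing, and the groups that sit on and next to the atoms that react. Here is the reaction: `CC(C)O[C:5]1=[C:9](Cl)[C:6](=[O:4])[C:1](=[O:7])[N:8]1C>>CC(C)O/[C:5]([C:9](Cl)=[C:6]=[O:4])=[N:8]\C.[C-:1]#[O+:7]`. The reactant, `CC(C)O[C:5]1=[C:9](Cl)[C:6](=[O:4])[C:1](=[O:7])[N:8]1C`, is a five-membered ring of four carbons and one nitrogen. Let us walk round it from the nitrogen. N8 carries a methyl group and is bonded to two ring carbons, C1 and C5. C1 is a carbonyl carbon, doubly bonded to O7. Its other ring neighbour is C6, another carbonyl carbon, doubly bonded to O4. C6 is bonded to C9, which carries a chlorine atom. C9 is doubly bonded to C5. C5 carries an isopropoxy group through its oxygen and is bonded to N8, which completes the ring. So the two carbonyl groups are bonded to each other, and C1 stands between N8 and C6.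

As drawn, from left to right, this step is a loss of carbon monoxide from a pyrrole-2,3-dione to an imidoylketene.

Now take the step apart, bond by bond. Two bonds break, N8-C1 and C1-C6, and both of them belong to the same carbon, C1. That carbon departs with O7 as `[C-:1]#[O+:7]`, drawn with a triple bond between C1 and O7, where the ring has a double bond. The ring is open now, and what stays behind is the chain `C/[N:8]=[C:5](\OC(C)C)[C:9](Cl)=[C:6]=[O:4]`. Read that chain from the nitrogen. N8 still carries its methyl group, and N8-C5 rises to a double bond. C5 still carries the isopropoxy group, and C9-C5 drops to a single bond. C9 still carries the chlorine atom, and C6-C9 rises to a double bond. C6 stands at the end of the chain, doubly bonded to both C9 and O4. At the two breaking bonds, then, the methyl group sits on N8, the isopropoxy group sits on C5 next to N8, and the chlorine atom sits on C9 next to C6.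

Counted from the minimum at the reactant end of the path, the energies are electronic, at B3LYP-D3(BJ)/def2-SVP in the gas phase; how far a bond has come is measured by the share made of its change in Wiberg bond order from end to end of the path.

The barrier comes to 50.2 kcal/mol, the reaction energy to +42.3 kcal/mol.

The saddle point in numbers: N8-C1 2.18 Å (bond order 0.25) and C1-C6 2.26 Å (bond order 0.24).

On the mean the two breaking bonds have come 76% of their way at the saddle point; the 227 steps of its class computed alike show a median of 74%, eight of ten between 71% and 77%: this step lies at the upper edge of that span, within a point of its end.

These steps split at their median reaction energy, +38.0 kcal/mol: the less uphill half has its saddle points at a median of 73%, the other half at 76%: in this class the bonds have come less far at the saddle points of the less uphill steps; this step is of the more uphill half.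

Beside two other classes computed alike, from the most downhill on, each with its median reaction energy and the median of how far the bonds have come at its saddle points: 238 steps of the kind a hydride shift from boron to carbon in the Lewis adduct of a borane and a carbonyl compound: -37.7 kcal/mol, 9%; 61 steps of the kind a 1,3-dipolar cycloaddition of a diazo compound to a nitrile: -9.4 kcal/mol, 33%; this step's own class, 227 steps: +38.0 kcal/mol, 74%.

Eight of ten or more of the steps of this step's class keep within 3 points of its median; allow for as much on a next step of the class; less far the less uphill that next step is. With the geometries unchanged, a better level, ωB97M-V/def2-TZVP, gives this step a reaction energy of +33.7 kcal/mol. At ωB97M-V/def2-TZVP the median reaction energy for this step's class would be about +29 kcal/mol in place of +38.0 kcal/mol.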